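Student: How close can somebody come to this ethyl shift from the drawings alone, and where does the calculation put it?

Tutor: Begin with what the forecaster could see. It had the two structures, the list of bonds that change, the level and the medium. It had no number from the calculation at all. The reactant is `C[C-:5]=[N+:8]=[C:6](N)[CH:3](C)[CH2:2]C` and the product is `C/[C:5](=[N:8]/[C:6](N)=[CH:3]\C)[CH2:2]C`. In the reactant C5 carries a formal negative charge and N8 a formal positive one, and C2, the methylene carbon of an ethyl group, is bonded to C3. In the product both formal charges are gone and C2 is bonded to C5. Between the two drawings C2-C5 forms and C2-C3 breaks. The reacting atoms C2, C3, C6, N8 and C5 make up a ring of five at the saddle point.

Now the reasoning. The forecaster pictured C2 partly bonded to both C3 and C5 in that ring. It reasoned that a primary alkyl carbon should be a reluctant migrating group, and that this should add to the cost. The forecaster argued that the negatively charged C5 would act as a nucleophile toward C2, and that this would bring the cost down. It thought that the methyl group on C5 and the amino group on C6 would help as well, so it expected a barrier of middling height. The forecaster judged the product to be much the more stable side, since the charges of the reactant would give place to a neutral conjugated chain. The forecaster inferred that the transition state should look like the reactant. It expected C2-C3 to be only moderately stretched there, and it expected C2-C5 to be long, with C2 closer to C3 than to C5.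

Next, what the calculation finds, geometry before energies. The saddle point shows C2-C5 at 2.37 Å and C2-C3 at 2.17 Å at the transition state. For the electronic side of that picture one convention is needed: the charges are IAO charges and the bond orders are of Wiberg's kind, in the IAO basis, at B3LYP-D3(BJ)/def2-SVP on the data set's geometries. On the two bonds at C2: C2-C5 has made 39% of its change in bond order at the transition state, and C2-C3 has made 54% of its change in bond order. On their average: the two forming and breaking bonds have made 47% of their change in bond order on average. Two other bonds of the ring show a C6-C3 bond order of 1.33 and a C6-N8 bond order of 1.27. The migrating carbon carries a charge of -0.26 e on C2.

For the energies a convention comes in as well: barriers are counted from the reactant as the data set optimised it on its own; unless something else is named they are given in electronic energy, in the gas phase, at B3LYP-D3/TZVP. The saddle point and the energies, at B3LYP-D3/TZVP, come from the RGD1 data set, which assigned the saddle point to this reaction with a trained classifier and reports no path followed from it at a DFT level; ours, on the data set's geometries, are the bond orders and charges, at B3LYP-D3(BJ)/def2-SVP. The calculation gives a barrier in electronic energy at B3LYP-D3/TZVP in the gas phase (above the reactant as the data set optimised it on its own) that comes to 56.1 kcal/mol. For the two sides it gives a reaction energy of -29.0 kcal/mol in electronic energy at B3LYP-D3/TZVP in the gas phase (between the molecules of the two sides, each as the data set optimised it on its own). For the way back it gives a reverse barrier in electronic energy at B3LYP-D3/TZVP in the gas phase (above the product as the data set optimised it on its own) that comes to 85.1 kcal/mol.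

Now the verdicts, item by item. On the forming bond: the blind forecast of 2.40 Å for C2-C5 at the transition state is 0.03 Å longer than the calculated value and counts as a hit. On the breaking bond: the forecast of 2.08 Å for C2-C3 is 0.09 Å shorter than the calculated value and counts as a hit. On the look of the saddle point: the blind forecast that the transition state would be early does not hold: the transition state is central. On the height of the barrier: the blind forecast of 28.0 kcal/mol for the barrier in electronic energy at B3LYP-D3/TZVP in the gas phase (above the reactant as the data set optimised it on its own) lies 28.1 kcal/mol under the calculated value.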